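In `CC(=O)[CH:2]=[N+:4]=[N-:8].C/[N:5]=[CH:1]/CC(F)F>>CC(=O)[C@H:2]1[N:4]=[N:8][N:5](C)[C@H:1]1CC(F)F`, which bonds have to be made and broken, what sits at the reacting atoms, and what barrier does the calculation give for the step?

C2-C1 and N8-N5 have to be made, and no bond has to be broken outright. The step drawn here, read from left to right, is a 1,3-dipolar cycloaddition of a diazo compound to an imine.

The diazo compound is `CC(=O)[CH:2]=[N+:4]=[N-:8]`. C2 carries one hydrogen and an acetyl group and is double-bonded to N4, which bears the formal positive charge. N4 is double-bonded to the terminal N8, which bears the formal negative charge. The imine is `C/[N:5]=[CH:1]/CC(F)F`. N5 carries a methyl group and is double-bonded to C1, and C1 carries one hydrogen and a difluoroethyl chain, a methylene group whose neighbouring carbon holds both fluorines.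

C2 and N8 are the two ends of the three-atom diazo unit, and C1 and N5 are the two atoms of the imine double bond. C2-C1 is the new carbon-carbon bond, and N8-N5 is the new nitrogen-nitrogen bond. C2-N4 drops to a single bond, and C1-N5 drops to a single bond. N4-N8 is drawn as a double bond on both sides of the arrow. At the saddle point the reacting atoms C2, N4, N8, N5 and C1 form a ring of five atoms, and the acetyl group's carbonyl is s-cis to the reacting C2-N4 double bond.

The product is a five-membered ring of two carbons and three nitrogens in a row, with no formal charge left. C2 now bears its hydrogen, its acetyl group, N4 and C1. C1 bears its hydrogen, its difluoroethyl chain, C2 and N5, and N5 bears its methyl group, C1 and N8. C2 and C1 are drawn as stereocentres.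

Counted from the separated molecules: electronic energies, gas phase, geometries from B3LYP-D3(BJ)/def2-SVP throughout. From B3LYP-D3(BJ)/def2-SVP to ωB97M-V/def2-TZVP this step's barrier goes from 20.5 kcal/mol to 23.9 kcal/mol: by +3.4 kcal/mol. For that change the class's median is +3.2 kcal/mol over 54 steps computed alike; eight of ten lie between +2.0 kcal/mol and +4.2 kcal/mol; this step lies inside that span. The barrier at B3LYP-D3(BJ)/def2-SVP with the class's median added came within 1.2 kcal/mol of the barrier at ωB97M-V/def2-TZVP in eight of ten or more of these steps: allow for as much on a next step of the class. On this step itself 20.5 kcal/mol with the median added gives 23.7 kcal/mol, 0.2 kcal/mol from the 23.9 kcal/mol at ωB97M-V/def2-TZVP: within that allowance; without the median added the miss is 3.4 kcal/mol; this step is itself among the 54 steps counted.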